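`COC(=O)[C@@:4]12[C@H]([N+](=O)[O-])C[C@@H:2]([CH:9]=[CH:5]1)[O:6][C:1]2=O`

The bonds to be made and broken, C4-C1 and C2-O6 among them, stand in this drawing: `COC(=O)[C@@:4]12[C@H]([N+](=O)[O-])C[C@@H:2]([CH:9]=[CH:5]1)[O:6][C:1]2=O>>COC(=O)[C:4]1=[CH:5][CH:9]=[CH:2]C[C@H]1[N+](=O)[O-].O=[C:1]=[O:6]`

The step drawn here, read from left to right, is a retro-Diels-Alder loss of carbon dioxide from the bicyclic adduct of a 2-pyrone and an alkene.

What is the reactant? It is a bicycle with C4 and C2 as its bridgeheads. Three bridges of two atoms each join them: C5 and C9, linked by a double bond; C1 and O6, which form a lactone; and a pair of carbons, with a methylene on C2 and a carbon bearing the nitro group on C4.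

What sits at the reacting atoms? C4 bears the methyl ester group beside its bonds to C1, C5 and the carbon with the nitro group. C2 bears one hydrogen, and so do C5 and C9. C1 bears a carbonyl oxygen beside O6.

What leaves? C4-C1 breaks and C2-O6 breaks, and that cuts the bridge of C1 and O6 free as a molecule of its own. O6-C1 rises to a double bond, and C1 ends in carbon dioxide with double bonds to O6 and to its carbonyl oxygen.

What stays behind? The other product is a ring of six carbon atoms. C4-C5 rises to a double bond, C9-C2 rises to a double bond, and C5-C9 drops to a single bond between them. The ring is a diene with the methyl ester group on its end at C4.

All barriers rest on electronic energies from B3LYP-D3(BJ)/def2-SVP; a solvent model enters by single points alone, on the geometries optimised in the gas phase; each barrier stands above the reactant at its lowest located minimum. This step's barrier stands at 27.8 kcal/mol in a conductor-like polarizable continuum model of acetonitrile and at 28.0 kcal/mol in the SMD (solvation model based on density) continuum model of acetonitrile; the shift with the change of model is +0.2 kcal/mol. With 400 steps of this class counted, the shift of the barrier has +0.3 kcal/mol as its median and +0.1 kcal/mol to +0.4 kcal/mol as the span of eight in ten; this step belongs to those counted and lies within that span. Should a further step of the class come up, add 0.3 kcal/mol to its barrier in the conductor-like model of acetonitrile to estimate the one in the SMD model of acetonitrile; the margin on that is 0.2 kcal/mol, the span's greatest distance from the median; what the margin covers is the shift's spread among the counted steps, not a model's error; more than half of the median shift is margin here (0.2 kcal/mol of 0.3 kcal/mol): the direction carries to a further step, the size much less so. Worked through for this step, 27.8 kcal/mol plus 0.3 kcal/mol equals 28.1 kcal/mol, while the SMD model of acetonitrile gives 28.0 kcal/mol, a distance of 0.1 kcal/mol, inside the margin; without the 0.3 kcal/mol of the rule the gap is 0.2 kcal/mol.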